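Let us start at the reactant end, with both molecules still intact on the board. One is `[H]/[C-:3]=[O+:9]\[H]`: a carbon, C3, that carries one hydrogen and a formal negative charge and is drawn with a double bond to O9, which carries a hydrogen and the formal positive charge. The other is `C=[C:6](O)[O:5]CC`: here C6 holds a terminal methylene group, a hydroxyl group and the ethoxy oxygen O5. The product we are heading for is `C=[C:6](O)[CH:3]([O:5]CC)[OH:9]`.

We read the bond changes straight off the drawings. In the product C3 stands between C6 and O5. So C3-C6 forms, C3-O5 forms, and C6-O5 breaks. The link C3-O9 is drawn double in the reactant, and in the product it drops to a single bond. The methylene group, the hydroxyl group on C6 and the ethyl group on O5 keep their places. Three of our four labelled atoms, C3, C6 and O5, make up a ring at the transition state, and O9 hangs outside that ring.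

That leaves us with questions. Does the path run through an intermediate, or not? Where on the path does the transition state lie? How high is it? And at the top, how does the new carbon-carbon bond stand against the carbon-oxygen bond that has to go?

We need two conventions on the board. On the energies, the level is B3LYP-D3(BJ)/def2-SVP in the gas phase and the energies are given in electronic energy, unless something else is named; a barrier is counted from the complex of the two partners. For the rest, the charges are IAO charges and the bond orders are of Wiberg's kind, in the IAO basis.

As for the overall shape, the path runs in one stage.

Now we walk along it. On the way up we keep our eyes on the three-atom triangle and ask what C3 has to show towards each of its two future neighbours, and what the old link from C6 to O5 still holds. In the calculation, 23% into the stretch of the path in which the bonds change, the electronic energy at B3LYP-D3(BJ)/def2-SVP in the gas phase stands at 25.1 kcal/mol above the complex of the two partners; C3-C6 is 2.19 Å long (bond order 0.13), C3-O5 is 1.99 Å long (0.28), C6-O5 is 1.42 Å long (0.90).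

Next we look for the top. The computed profile says that the transition state lies at 51% of the stretch of the path in which the bonds change, and judged by how far the bond changes have come, the transition state is central. The height comes out as a barrier in electronic energy above the complex of the two partners at B3LYP-D3(BJ)/def2-SVP in the gas phase that comes to 34.6 kcal/mol. A single-point energy on the same geometry yields a barrier in electronic energy above the complex of the two partners at ωB97M-V/def2-TZVP//B3LYP-D3(BJ)/def2-SVP in the gas phase that comes to 33.6 kcal/mol.

What about the pair of bonds we asked about? On this the bond orders speak: C3-C6 is further along than C6-O5 at the transition state. Each of the three bonds also has its own mark on the path. For the carbon-carbon bond, C3-C6 reaches half of its change at 51% of the stretch of the path in which the bonds change. For the bond from C3 to the ethoxy oxygen, C3-O5 reaches half of its change at 48% of that stretch. For the bond that is given up, C6-O5 reaches half of its change at 66% of that stretch.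

We finish on the product side of the top. The thing to look at there is again the triangle: the two bonds that C3 now holds, and what remains between C6 and O5. At that stage, 75% into the stretch of the path in which the bonds change, the electronic energy at B3LYP-D3(BJ)/def2-SVP in the gas phase stands at 20.8 kcal/mol above the complex of the two partners; C3-C6 is 1.65 Å long (bond order 0.81), C3-O5 is 1.56 Å long (0.78), C6-O5 is 1.68 Å long (0.37).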